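Both paths begin from the same two molecules, `[CH2:8]=[CH:5][C:1](=[CH2:9])OC` and `C[C:7](C)=[S:3]`. In the chain of four carbons, C1 carries the methoxy group and belongs to the double bond C1-C9, while its neighbour C5 belongs to the double bond C5-C8. The sulfur compound has its double bond between C7 and S3, with two methyl groups on C7. Whatever the path, C7-S3 drops to a single bond, C1-C9 and C5-C8 drop to single bonds, and C1-C5 rises to a double bond. Two bonds form on each path, and they tie the terminal carbons C8 and C9 to C7 and S3. Each product holds a six-membered ring with one sulfur atom in it.

What differs is which terminal carbon meets which atom. C9 stands next to C1, the carbon with the methoxy group, and C8 stands next to C5. On the sulfur near inner substituent path, `CO[C:1]([CH:5]=[CH2:8])=[CH2:9].C[C:7](C)=[S:3]>>CO[C:1]1=[CH:5][CH2:8][C:7](C)(C)[S:3][CH2:9]1`, C8-C7 forms and C9-S3 forms. In its product, `CO[C:1]1=[CH:5][CH2:8][C:7](C)(C)[S:3][CH2:9]1`, S3 is bonded to C7 and C9. On the sulfur far from inner substituent path, `CO[C:1]([CH:5]=[CH2:8])=[CH2:9].C[C:7](C)=[S:3]>>CO[C:1]1=[CH:5][CH2:8][S:3][C:7](C)(C)[CH2:9]1`, C9-C7 forms and C8-S3 forms. In its product, `CO[C:1]1=[CH:5][CH2:8][S:3][C:7](C)(C)[CH2:9]1`, S3 is bonded to C7 and C8.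

The drawn structures stop there, and several things still have to be known. How high does each transition state stand? Do the two new bonds of a path form in step? And what, at the transition states, differs between the two paths? A barrier is one number and a saddle point is a whole structure, and the two kinds of question have to be kept apart.

Before any answer, the terms need fixing: by bond order is meant the Wiberg bond order in the IAO basis, by charge the IAO charge, at B3LYP-D3(BJ)/def2-SVP. Take the sulfur near inner substituent path. How far have its new bonds come at the transition state? On average the two forming bonds stand at 36% of their change in bond order at the transition state of the sulfur near inner substituent path. Is one of the pair out in front there? At the transition state of the sulfur near inner substituent path, C8-C7 and C9-S3 are about equally far along. The same question goes to the sulfur far from inner substituent path. On average the two forming bonds stand at 32% of their change in bond order at the transition state of the sulfur far from inner substituent path. How do the two paths compare on the balance between their new bonds? The synchronicity at the transition state of the sulfur far from inner substituent path, 0.82, is smaller than that at the transition state of the sulfur near inner substituent path, 0.99. And where do these saddle points stand along their profiles? The transition state is early in both paths.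

Heights come next, and they need a stated convention: unless something else is named, barriers are counted from the separated molecules and given in electronic energy, in the gas phase, at ωB97M-V/def2-TZVP//B3LYP-D3(BJ)/def2-SVP. How high is each transition state, then? From the sulfur far from inner substituent path to the sulfur near inner substituent path the barrier in electronic energy above the separated molecules at ωB97M-V/def2-TZVP//B3LYP-D3(BJ)/def2-SVP in the gas phase goes up by 2.6 kcal/mol, from 14.4 kcal/mol to 17.0 kcal/mol. On these barriers, the sulfur far from inner substituent path is favoured over the sulfur near inner substituent path, of the paths computed.

A careful reader asks at once whether that gap is already present in the products. The reaction energy in electronic energy between the separate, relaxed molecules of the two sides at ωB97M-V/def2-TZVP//B3LYP-D3(BJ)/def2-SVP in the gas phase on the sulfur far from inner substituent path, -40.4 kcal/mol, and that on the sulfur near inner substituent path, -39.5 kcal/mol, are about the same. Is the gap tied to one level of theory? The barrier in electronic energy above the separated molecules at B3LYP-D3(BJ)/def2-SVP in the gas phase on the sulfur near inner substituent path, 9.9 kcal/mol, is higher than that on the sulfur far from inner substituent path, 7.4 kcal/mol.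

What remains is the transition states themselves, atom by atom. Each charge has to be read on its own path, as the atoms swap partners: C8 meets C7 on one path and S3 on the other, and C9 does the reverse. For the terminal carbons, the calculation has C8 with a charge of -0.25 e at the transition state of the sulfur near inner substituent path and C9 with a charge of -0.32 e. The rival path has C9 with a charge of -0.34 e at the transition state of the sulfur far from inner substituent path and C8 with a charge of -0.23 e. And the carbon that carries the two methyl groups? The charge on C7 at the transition state of the sulfur far from inner substituent path, -0.03 e, is more positive than that at the transition state of the sulfur near inner substituent path, -0.06 e. And the sulfur atom? The charge on S3 at the transition state of the sulfur far from inner substituent path, -0.17 e, is more negative than that at the transition state of the sulfur near inner substituent path, -0.10 e. Does the charge on S3 go along with the barrier in this pair?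

In this pair the lower barrier in electronic energy above the separated molecules at ωB97M-V/def2-TZVP//B3LYP-D3(BJ)/def2-SVP in the gas phase goes with the more negative charge on S3 at the transition state.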